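`C1CC1[N+:7](=[CH2:8])[O-:2].C/[N:6]=[CH:4]/CCC#N`

The ring in which the bonds change has five atoms: O2, N7, C8, N6 and C4. They come from two molecules, and the reaction as drawn is `C1CC1[N+:7](=[CH2:8])[O-:2].C/[N:6]=[CH:4]/CCC#N>>C[N:6]1[CH2:8][N:7](C2CC2)[O:2][C@H:4]1CCC#N`.

The step drawn here, read from left to right, is a 1,3-dipolar cycloaddition of a nitrone to an imine.

What do the two molecules bring to the ring? Partner A is `[CH2:8]=[N+:7]([O-:2])C1CC1`, which bears O2, N7 and C8, and partner B is `C/[N:6]=[CH:4]/CCC#N`, which bears C4 and N6. In partner A, a three-membered carbon ring stands on N7, N7 bears the formal positive charge, O2 bears the formal negative charge, and the methylene end C8 is double-bonded to N7. In partner B, a methyl group stands on N6, N6 is double-bonded to C4, and C4 carries a chain of two methylene groups ending in the cyano group.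

Which bonds have to change? Two bonds form: C8-N6 and O2-C4. C8-N7 drops to a single bond, and N6-C4 drops to a single bond.

Does an intermediate stand between the two ends, or does one stage carry all of this? In the calculation, the path has a single stage. Its transition state is endo: the methyl group on N6 points to the side of the dipole's middle atom, N7.

How long are the new bonds at that point? The optimised structure has 1.91 Å for C8-N6 and 2.22 Å for O2-C4 at the transition state. The finished ring has C8-N6 at 1.46 Å at the product end of the path and O2-C4 at 1.46 Å.

One convention comes in here: charges are IAO charges and bond orders are Wiberg bond orders in the IAO basis, at B3LYP-D3(BJ)/def2-SVP. How far has each new bond come? The bond order of C8-N6 at the transition state, 0.47, is larger than that of O2-C4, 0.28. Measured against the whole path, C8-N6 stands at 47% of its change in bond order at the transition state, and O2-C4 stands at 31% of its change in bond order.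

And the bonds that lose order? The saddle point has a C8-N7 bond order of 1.35, an N6-C4 bond order of 1.56 and an N7-O2 bond order of 1.15.

Where between the two ends does this structure lie? On average the two forming bonds stand at 39% of their change in bond order, and the saddle point is early.

What motion carries the system across? The saddle point has a single imaginary frequency of 464i cm-1, and of the stretching of the two forming bonds in the imaginary mode, C8-N6 makes up 88%.

Which pair of frontier orbitals stands closer in energy? The gap from the HOMO of partner A to the LUMO of partner B at B3LYP-D3(BJ)/def2-SVP, 5.7 eV, is smaller than the gap from the HOMO of partner B to the LUMO of partner A at B3LYP-D3(BJ)/def2-SVP, 6.4 eV.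

How high is the climb? For the energies that come now, unless something else is named, barriers are counted from the complex of the two partners and given in electronic energy, in the gas phase, at ωB97M-V/def2-TZVP//B3LYP-D3(BJ)/def2-SVP. The calculation gives a 15.7 kcal/mol barrier at ωB97M-V/def2-TZVP//B3LYP-D3(BJ)/def2-SVP in the gas phase, in electronic energy, above the complex of the two partners.

What does it cost to bend each partner into its shape at the saddle point? The electronic distortion energy of partner B at B3LYP-D3(BJ)/def2-SVP in the gas phase, 7.4 kcal/mol, is smaller than that of partner A, 15.4 kcal/mol. Set against the attraction between the bent partners, the 15.4 kcal/mol of electronic energy to distort partner A, the 7.4 kcal/mol of electronic energy to distort partner B and the electronic interaction energy of -17.8 kcal/mol between them add up to the barrier of 5.0 kcal/mol in electronic energy above the separated molecules at B3LYP-D3(BJ)/def2-SVP in the gas phase.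

Where does the step end? The calculation closes it with a reaction energy of -17.1 kcal/mol at ωB97M-V/def2-TZVP//B3LYP-D3(BJ)/def2-SVP in the gas phase, in electronic energy, between the minima at the two ends of the path.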